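Notes on the azide and the alkyne. Start at the reactant end: two separate molecules, nothing yet joining them. The step as drawn: `COC(=O)[N:8]=[N+:7]=[N-:3].FC[C:6]#[CH:9]>>COC(=O)[n:8]1[n:7][n:3][cH:9][c:6]1CF`. The step drawn here, read from left to right, is a 1,3-dipolar cycloaddition of an azide to an alkyne.

Read the azide first. It is a chain of three nitrogens, N8, N7 and N3. N8 is the inner end of the chain and is bonded to the carbonyl carbon of the methoxycarbonyl group. N7 in the middle carries the drawn plus sign, and N3 at the free end carries the drawn minus sign. Now the alkyne. C6 and C9 are the two carbons of the triple bond. C9 is the terminal carbon and carries the hydrogen, and C6 carries the fluoromethyl group.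

The labels fix who joins whom: N8 goes to C6 and N3 goes to C9. Two bonds form, N8-C6 and N3-C9, and no bond is drawn as breaking. Every atom of the two molecules ends up in one molecule. The product has one five-membered ring, made of three nitrogens and two carbons. The methoxycarbonyl group stays on one ring nitrogen, the fluoromethyl group sits on the neighbouring ring carbon, and the hydrogen stays on the other ring carbon. C6-C9, triple on the left, is drawn double in the ring. N7-N3 is the link at the free end of the azide chain.

For the energies, unless something else is named, barriers are counted from the complex of the two partners and given in electronic energy, in the gas phase, at B3LYP-D3(BJ)/def2-SVP. For the bonds, the bond orders are of Wiberg's kind, in the IAO basis.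

What do N8-C6 and N3-C9 measure on the climb, and at what energy? Once 24% of the stretch of the path in which the bonds change lies behind, the electronic energy at B3LYP-D3(BJ)/def2-SVP in the gas phase has come to 17.2 kcal/mol above the complex of the two partners; N8-C6 measures 2.30 Å (bond order 0.17), N3-C9 measures 2.25 Å (0.22).

Where does the transition state lie? The transition state lies at 33% of the stretch of the path in which the bonds change.

How high is that saddle point? The calculation finds a barrier of 18.0 kcal/mol in electronic energy above the complex of the two partners at B3LYP-D3(BJ)/def2-SVP in the gas phase. Beside it stands a barrier of 22.7 kcal/mol in electronic energy above the complex of the two partners at ωB97M-V/def2-TZVP//B3LYP-D3(BJ)/def2-SVP in the gas phase.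

Is the transition state early or late? Early or late is judged here by the bond orders: on average the two forming bonds have come 23% of their way at the transition state (early under 40%, late over 60%), which makes it early; the place on the way, in per cent of the stretch, is a second measure.

Along the path the bonds change in one stage.

What do N8-C6 and N3-C9 measure on the product side of the saddle point? Once 97% of the stretch of the path in which the bonds change lies behind, the electronic energy at B3LYP-D3(BJ)/def2-SVP in the gas phase has come to 42.5 kcal/mol below the complex of the two partners; N8-C6 measures 1.52 Å (bond order 1.08), N3-C9 measures 1.40 Å (1.24).

At 97% of that stretch the path is not yet at its end: the energy there lies 21.3 kcal/mol above the minimum at the product end of the path. The computed step carries a reaction energy of -63.8 kcal/mol in electronic energy between the minima at the two ends of the path at B3LYP-D3(BJ)/def2-SVP in the gas phase.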